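The bonds to be made in `Cl[C:8]#[N+:7][O-:5].C[C:3](c1ncco1)=[S:9]>>C[C@:3]1(c2ncco2)[O:5][N:7]=[C:8](Cl)[S:9]1` are C8-S9 and O5-C3. As drawn, from left to right, this step is a 1,3-dipolar cycloaddition of a nitrile oxide to a thiocarbonyl group. Two molecules stand on the left side. The nitrile oxide `[O-:5][N+:7]#[C:8]Cl` is an open chain of chlorine, C8, N7 and O5, with a triple bond C8-N7, a formal positive charge on N7 and a formal negative charge on O5. The thiocarbonyl partner `C[C:3](=[S:9])c1ncco1` has a double bond S9-C3, and C3 also bears a methyl group and an oxazole ring, attached through the ring carbon that stands between the ring nitrogen and the ring oxygen. The right side is one molecule, `C[C@:3]1(c2ncco2)[O:5][N:7]=[C:8](Cl)[S:9]1`, whose new ring has five members: one oxygen, one nitrogen, one sulfur and two carbons. No bond is lost outright: S9-C3 drops to a single bond, and C8-N7, triple on the left, is a double bond on the right. N7 and O5 carry no formal charge in the product. C3 now bears four different groups, namely the methyl group, the oxazole ring, O5 and S9, and it is drawn as a stereocentre with one configuration. By reaction energy is meant the difference between the separate, relaxed molecules of the two sides; both levels are run on one set of geometries, from B3LYP-D3(BJ)/def2-SVP; electronic energies in the gas phase are used throughout. From B3LYP-D3(BJ)/def2-SVP to B3LYP-D3(BJ)/def2-TZVP this step's reaction energy goes from -43.1 kcal/mol to -41.1 kcal/mol, a shift of +2.0 kcal/mol. For this class (71 counted steps), the shift has a median of +2.3 kcal/mol, eight of ten from +1.0 kcal/mol to +3.2 kcal/mol; this step is among those counted and lies inside that span. With a further step of this class in hand, add 2.3 kcal/mol to its reaction energy at B3LYP-D3(BJ)/def2-SVP to estimate the one at B3LYP-D3(BJ)/def2-TZVP, allowing 1.3 kcal/mol, that span's farthest reach from its median; that margin is on the change of level alone. For this step the rule yields -43.1 kcal/mol plus 2.3 kcal/mol, that is -40.8 kcal/mol; the value computed at B3LYP-D3(BJ)/def2-TZVP is -41.1 kcal/mol; 0.3 kcal/mol apart, inside the margin. On the same geometries the more reliable ωB97M-V/def2-TZVP gives this step a reaction energy of -52.8 kcal/mol.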